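A: Here is the step as drawn: `c1(C=O)c(c(C)[nH]c1C)/C=C1/[C:5](=[CH:4]CN(Cc2ccccc2)C1)[O:6][CH2:3][CH:2]=[CH2:9]>>[CH2:9]([C@@H:4]1CN(Cc2ccccc2)C/C(=C\c2c(C)[nH]c(c2C=O)C)[C:5]1=[O:6])[CH:2]=[CH2:3]`. O6 sits on the ring carbon C5 and carries the allyl chain C3, C2, C9. C5 is double-bonded to the ring carbon C4, which bears one hydrogen. The other ring neighbour of C5 carries the exocyclic alkene with the formyl pyrrole, and the ring nitrogen carries a benzyl group.

B: Which bonds have to change?

A: C9-C4 forms and C3-O6 breaks. O6-C5 rises to a double bond, and so does C2-C3. C5-C4 becomes a single bond, and so does C9-C2.

B: What kind of step is that?

A: This is the Claisen rearrangement of an allyl enol ether.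

B: How high should the barrier be, judging from the structures?

A: The forecaster reasoned from the barrier of the parent rearrangement. It expected the conjugating substituent and the ring substitution to lower that value. The forecaster reasoned that the new ketone would conjugate with the exocyclic alkene. It expected that conjugation to lower the barrier slightly.

B: And the geometry at the saddle point?

A: The forecaster pictured a transition state dominated by bond cleavage. It expected C3-O6 to be stretched beyond the parent's value because of the stabilised oxa-allyl portion. It expected C9-C4 to remain long.

B: What stands behind the numbers?

A: Energies and coordinates were computed with OrbMol v2, a neural network potential. The zero is the path's first minimum, with gas-phase electronic energy, except where stated.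

B: Then the two key bonds first.

A: In the reactant the calculation shows C3-O6 at 1.44 Å at the path's start, and in the product C9-C4 measuring 1.55 Å at the end of the path. The saddle point has 2.16 Å for C9-C4 and 1.85 Å for C3-O6 at the saddle. The guess of 2.32 Å for C9-C4 is 0.16 Å longer than the calculated value. The guess of 1.97 Å for C3-O6 is 0.12 Å longer than the calculated value.

B: How much bonding do those distances carry?

A: The bond orders are of Wiberg's kind, taken from GFN2-xTB. The two bonds show a C9-C4 bond order of 0.38 in the transition state and a C3-O6 bond order of 0.48. Around C5, the saddle point has an O6-C5 bond order of 1.34 and a C5-C4 bond order of 1.39. In the allyl chain, the same structure has a C2-C3 bond order of 1.36 and a C9-C2 bond order of 1.52.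

B: How high is the climb?

A: This step has a 28.5 kcal/mol barrier. The blind guess of 27.5 kcal/mol for the barrier lies 1.0 kcal/mol under the calculated value. The path began from a single initial conformer.

B: And the energy of the product?

A: Next comes a -17.2 kcal/mol reaction energy, from start to end of the path. The potential aims to copy ωB97M-V/def2-TZVPD. To agree with DFT on steps of this kind, the energy of the saddle point was lowered by three tenths of a kcal/mol.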